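A: The forecaster saw the structures, the bonds that change and what was asked, and it saw no number of the calculation. The step as drawn: `c12ccccc2oc(c1C#CCO[C@H]1CC[C@@H]([C@@H](O1)C)[N:3](CCC[CH2:5][Br:8])Cc1ccc[nH]1)-c1ccccc1>>c1[nH]c(C[N+:3]2([C@@H]3[C@@H](O[C@@H](OCC#Cc4c(oc5c4cccc5)-c4ccccc4)CC3)C)CCC[CH2:5]2)cc1.[Br-:8]`

B: What do the labels mark?

A: N3 is the amine nitrogen of the reactant. It carries a ring carbon, a methylene bound to a pyrrole ring, and a bromobutyl chain. C5 is the carbon at the end of that chain and carries Br8. N3-C5 forms and C5-Br8 breaks. The product holds a new five-membered ring with a positively charged nitrogen, and bromide is a separate ion. The drawing shows a ring closure in which an amine expels bromide from its own chain.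

B: What did the forecaster make of that?

A: The forecaster reasoned that a neutral molecule turning into a cation and an anion would have nothing around it to ease the charges. It expected a late transition state with considerable charge separation.

B: Anything to pull the barrier down?

A: The forecaster thought that closing a five-membered ring should help. The groups on the nitrogen should raise the barrier slightly. The forecaster pictured the pyrrole hydrogen turning toward the departing bromide and easing its charge. It reasoned further that the cationic end and the bromide would attract each other as a close ion pair. The reactant should lack any such help.

B: And the lengths?

A: The forecaster expected a late transition state to show C5-Br8 stretched well beyond its normal length. It expected N3-C5 to be fairly short but longer than the final bond. The forecaster concluded with a single figure for the barrier and one length for each bond.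

B: What is the barrier, then?

A: The scale is gas-phase electronic energy, from the path's first minimum, if nothing else is said. A neural network potential named OrbMol v2 provided energies and coordinates. The calculation shows a 25.7 kcal/mol barrier. The blind forecast of 24.0 kcal/mol for the barrier lay 1.7 kcal/mol too low. The barrier rests on a single starting conformer.

B: And the energy of the step as a whole?

A: Computed, this step has a reaction energy of -4.6 kcal/mol between the path's two minima, the products lying together as an ion pair.

B: What about the bonds themselves?

A: GFN2-xTB supplied the Wiberg bond orders. Next comes an N3-C5 bond order of 0.32 in the transition structure, beside a C5-Br8 bond order of 0.56. By these bond orders, the transition state lies earlier than the late one the forecaster expected.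

B: Now the carbon-bromine bond.

A: The optimised structures give a C5-Br8 distance of 1.95 Å at the reactant end of the path and C5-Br8 at 2.51 Å in the transition structure. The guess of 2.60 Å for C5-Br8 turned out 0.09 Å too long.

B: And the new bond?

A: For this one the calculation shows N3-C5 measuring 1.53 Å at the product end of the path and N3-C5 at 2.08 Å at the saddle point. The forecast of 2.05 Å for N3-C5 lay 0.03 Å too short. The potential was fitted to ωB97M-V/def2-TZVPD.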